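The bonds to be made and broken, named by the labels on their atoms, are those of the drawn reaction `CO[C:1](=[O:5])[N-:3][N+:2]#[C:6]c1ccc(Cl)cc1>>CO[c:1]1[o:5][c:6](-c2ccc(Cl)cc2)[n:2][n:3]1`. The step drawn here, read from left to right, is a ring closure of an N-acyl nitrile imine to a 1,3,4-oxadiazole. The ring closes through the carbonyl oxygen of the alkoxycarbonyl group on nitrogen, not through that group's alkoxy oxygen. C6-O5 is the one new bond on the product side, and no connection between two atoms is gone from it. Each side of the arrow holds one molecule, built from the same atoms. The reactant `CO[C:1](=[O:5])[N-:3][N+:2]#[C:6]c1ccc(Cl)cc1` is an open chain, neutral overall, with a formal negative charge on N3 and a formal positive charge on N2. In this chain, C6 is triply bonded to N2, and C1 is doubly bonded to O5. The product `CO[c:1]1[n:3][n:2][c:6](-c2ccc(Cl)cc2)[o:5]1` is a neutral five-membered heterocycle that carries no formal charges. O5 becomes the ring oxygen, bonded to both C1 and C6. Written with localised bonds, the ring has three bonds of a new multiplicity among atoms that were already joined. C6-N2 drops to a double bond, C1-O5 drops to a single bond, and N3-C1 rises to a double bond. C6, the carbon that receives the new bond, bears the para-chlorophenyl group. C1 bears the methoxy group. Everything here is at B3LYP-D3(BJ)/def2-SVP in the gas phase, the geometries and harmonic frequencies too; the class is one in which one molecule becomes another; a reaction energy here is the product side's energy less the reactant side's, taken between the reactant and the product, each at its lowest located minimum; 298.15 K, every species an ideal gas at 1 atm. The correction of this step is +3.7 kcal/mol: its reaction energy is -22.5 kcal/mol in electronic energy and -18.8 kcal/mol in free energy. The correction splits into +0.7 kcal/mol from zero-point energy and thermal enthalpy and +3.0 kcal/mol from the entropy term. Taking every class together, over 14,077 computed steps in which one molecule becomes another, none larger than 26 non-hydrogen atoms, the median correction is 0.0 kcal/mol, four in five from -1.7 kcal/mol to +2.8 kcal/mol; where no class is known, nothing is added to the electronic reaction energy; keep a margin of 2.8 kcal/mol. Within the class, over 134 counted steps, the correction has its median at +3.7 kcal/mol; +3.3 kcal/mol to +4.4 kcal/mol holds four of five; the step told here stands inside that range. To estimate the reaction energy in free energy of a further step of this class, add 3.7 kcal/mol to its electronic reaction energy and allow 0.7 kcal/mol (how far that range reaches from its median); such a margin covers the correction alone and says nothing of how accurate either reaction energy is. This step by the coarser rule: -22.5 kcal/mol unchanged, against -18.8 kcal/mol from the calculation, a gap of 3.7 kcal/mol, outside that rule's margin of 2.8 kcal/mol. With the class's median, -22.5 kcal/mol plus 3.7 kcal/mol, the estimate for this step, -18.8 kcal/mol, meets the computed value to the tenth; on this step the class's rule is the closer of the two. This step's electronic reaction energy is better taken from ωB97M-V/def2-TZVP, which on the same geometries gives -31.3 kcal/mol.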